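In `[CH3:4][NH:5][CH2:9][C:2](N)=O` the central nitrogen N5 carries one hydrogen and two carbon groups. One is the methyl carbon C4, which holds H4. The other is the methylene carbon C9, which is joined to the carbonyl carbon C2 of a primary amide. With labels the step is `N[C:2](=O)[CH2:9][NH:5][CH3:4]>>[NH+:5](=[CH2:4])[CH2-:9].N[CH:2]=O`.

Which bonds must change? C9-C2 breaks and C4-H4 breaks, while C2-H4 forms. The amide part then leaves as `N[CH:2]=O`, and the remaining three heavy atoms become `[CH2:4]=[NH+:5][CH2-:9]`, drawn with a positive formal charge on N5 and a negative one on C9. The reacting atoms H4, C4, N5, C9 and C2 make a ring of five atoms at the transition state.

What would one expect from the structures alone? The forecaster reasoned that a five-membered array is an uncomfortable one for a hydrogen transfer of this kind. It reasoned that the amide carbon should be a poor taker of hydrogen, and that the charge-separated fragment should be costly in the gas phase. The barrier was therefore expected to be very large. The forecaster judged that products lying high above the reactant should push the transition state toward the product side. The forecaster argued that the carbon-carbon cleavage would create the system able to give up H4, so the C9-C2 stretch should come before the loss of H4 from C4. The path was thus expected to show two parts through its single saddle point, a stretch and then a hydrogen jump.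

Two conventions are needed from here on. On energies, what follows is electronic energy at B3LYP-D3(BJ)/def2-SVP in the gas phase wherever nothing else is named, with each barrier counted from the minimum at the reactant end of the path. On bonds, by bond order is meant the Wiberg bond order in the IAO basis.

Where do H4 and the two carbons that compete for it stand in the middle of the path? There, 50% into the stretch of the path in which the bonds change, the electronic energy at B3LYP-D3(BJ)/def2-SVP in the gas phase stands at 67.3 kcal/mol above the minimum at the reactant end of the path; C2-H4 is 1.33 Å long (bond order 0.53), C9-C2 is 2.15 Å long (0.39), C4-H4 is 1.52 Å long (0.39).

Where does the saddle point lie? Right beside that point: the transition state comes at 52% of the stretch of the path in which the bonds change. On its position, the blind forecast that the transition state would be late holds: judged by how far the bond changes have come, the transition state is late.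

How high is the climb? The computed path tops out with a 67.4 kcal/mol barrier in electronic energy above the minimum at the reactant end of the path at B3LYP-D3(BJ)/def2-SVP in the gas phase. A single-point energy on the same geometries gives a 73.8 kcal/mol barrier in electronic energy above the minimum at the reactant end of the path at ωB97M-V/def2-TZVP//B3LYP-D3(BJ)/def2-SVP in the gas phase. Regarding the height, the blind forecast of 60.0 kcal/mol for the barrier in electronic energy above the minimum at the reactant end of the path at B3LYP-D3(BJ)/def2-SVP in the gas phase came out 7.4 kcal/mol too low.

Do the two breaking bonds go one by one? In the calculation, C9-C2 reaches half of its change at 45% of the stretch of the path in which the bonds change, and C4-H4 reaches half of its change at 47% of that stretch. Further, at the transition state, C4-H4 and C9-C2 are about equally far along. As to the sequence, the blind forecast that C9-C2 would change before C4-H4 along the path stays open: the calculation does not settle it. The forecast that the path would run in two stages does not hold: the path runs in one stage.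

What remains to look at is the separation of the two fragments and the energy at which the bond changes end. At the product end, 99% into the stretch of the path in which the bonds change, the electronic energy at B3LYP-D3(BJ)/def2-SVP in the gas phase stands at 54.4 kcal/mol above the minimum at the reactant end of the path; C2-H4 is 1.12 Å long (bond order 0.85), C9-C2 is 2.61 Å long (0.06), C4-H4 is 2.02 Å long (0.06).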